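Which groups sit on or next to the reacting atoms of `CC[C:7]1(CC)[CH:6]=[CH:10][CH:3]=[CH:8][CH2:2][S:9]1(=O)=O>>CC[C:7](CC)=[CH:6]/[CH:10]=[CH:3]\[CH:8]=[CH2:2].O=[S:9]=O`?

The step drawn here, read from left to right, is a cheletropic loss of sulfur dioxide from a 2,7-dihydrothiepine 1,1-dioxide to a hexa-1,3,5-triene whose middle double bond is cis along the chain.

The reactant `CC[C:7]1(CC)[CH:6]=[CH:10][CH:3]=[CH:8][CH2:2][S:9]1(=O)=O` is a seven-membered ring of six carbons and one sulfur. S9 bears two oxo oxygens and is bonded to C7 and C2, the two carbons at its sides. C7 bears two ethyl groups and carries no hydrogen; its other ring neighbour is C6. C2 is a methylene carbon with two hydrogens; its other ring neighbour is C8.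

Where do the double bonds of the ring stand? C6-C10 and C3-C8 are the two double bonds, and the single bond C10-C3 joins them. C6, C10, C3 and C8 each bear one hydrogen.

Which bonds break? Two do: C7-S9 and C2-S9. The ring opens at both sides of the sulfur, and S9 with its two oxygens ends as sulfur dioxide, `O=S=O`.

What is new in the carbon chain? C7-C6, C10-C3 and C8-C2 each rise to a double bond, while C6-C10 and C3-C8 each drop to a single bond. In the open chain `[CH2:2]=[CH:8]/[CH:3]=[CH:10]\[CH:6]=[C:7](CC)CC`, C7 is now a doubly bonded carbon bearing its two ethyl groups, and C2 is a methylene end.

Both barriers count from the reactant at its lowest located minimum, at B3LYP-D3(BJ)/def2-SVP, with geometries and harmonic frequencies of that level, as an ideal gas at 298.15 K and 1 atm; in this class one molecule passes through the saddle point.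

To reach a free energy of activation the electronic barrier is corrected for zero-point energy, for thermal enthalpy and, through minus the temperature times its change, for entropy.

-4.2 kcal/mol: that is the correction of this step, whose barrier is 18.8 kcal/mol in electronic energy and 14.6 kcal/mol in free energy.

109 steps counted for the class: a median correction of -4.0 kcal/mol, four in five between -4.7 kcal/mol and -3.1 kcal/mol; this step's correction lies inside that range.

For a further step of the class: its electronic barrier less 4.0 kcal/mol, margin 0.9 kcal/mol: enough in at least four of five counted steps.

For this step the median correction gives 14.8 kcal/mol, the computed barrier 14.6 kcal/mol: a gap of 0.2 kcal/mol, inside the margin. On the same geometries the more reliable ωB97M-V/def2-TZVP gives this step an electronic barrier of 34.6 kcal/mol.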